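In `c1ccc(-c2c[cH:6][cH:4][cH:5][c:9]2[O:7][CH2:8][CH:1]=[CH2:3])nc1` an allyl group is attached to O7 through its methylene end C8, and O7 sits on C9 of a benzene ring. C9 has two ring neighbours: C5, which carries only hydrogen, and a carbon that bears a pyridine ring through the pyridine carbon next to nitrogen. The other end of the allyl group is the terminal alkene carbon C3, joined by a double bond to C1. The step as drawn is `c1ccc(-c2c[cH:6][cH:4][cH:5][c:9]2[O:7][CH2:8][CH:1]=[CH2:3])nc1>>C1=C(c2ccccn2)[C:9](=[O:7])[C@H:5]([CH2:3][CH:1]=[CH2:8])[CH:4]=[CH:6]1`. As drawn, from left to right, this step is a Claisen-type [3,3]-sigmatropic rearrangement of an allyl vinyl or allyl aryl ether, sulfide or amine. C5-C3 forms and O7-C8 breaks. C9-O7 rises to a double bond, and so does C8-C1, while C1-C3 drops to a single bond. In the ring, C5-C9 and C5-C4 drop to single bonds and C4-C6 rises to a double bond. The product `[CH2:8]=[CH:1][CH2:3][C@@H:5]1[CH:4]=[CH:6]C=C(c2ccccn2)[C:9]1=[O:7]` thus carries the allyl group on C5, and C9 has become a ketone carbon beside the carbon with the pyridine ring. At the saddle point six of the labelled atoms form a ring with the shape of a boat.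

One would expect the breaking and making of bonds to be concerted, so the path should run in one stage. The forecaster reasoned that dearomatization of the ring would make the climb hard. The forecaster thought that the boat would pay a further penalty against a chair through eclipsing and poorer overlap of the terminal orbitals. The forecaster mistook the carbon-oxygen bond for the weaker one, though the new carbon-carbon bond of the dearomatized product is weaker, and so argued that O7-C8 should change earlier than C5-C3. The transition state should be central, with the dearomatization only partly developed.

Now the path itself. Unless the sentence names something else, read every energy as electronic energy at B3LYP-D3(BJ)/def2-SVP in the gas phase and every barrier as measured from the minimum at the reactant end of the path. Bond orders are Wiberg bond orders in the IAO basis. With C5-C3 and O7-C8 in view, 23% of the way along the stretch of the path in which the bonds change, the electronic energy at B3LYP-D3(BJ)/def2-SVP in the gas phase lies 25.7 kcal/mol above the minimum at the reactant end of the path; C5-C3 measures 2.61 Å (bond order 0.08), O7-C8 measures 1.83 Å (0.62).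

Where does the transition state lie? The transition state lies at 55% of the stretch of the path in which the bonds change. Regarding its place on the path, the blind forecast that the transition state would be central holds: early or late is judged here by the bond orders: on average the two forming and breaking bonds have come 54% of their way at the transition state (early under 40%, late over 60%), which makes it central; the place on the way, in per cent of the stretch, is a second measure.

How high is the saddle point? The calculation gives a 41.9 kcal/mol barrier above the minimum at the reactant end of the path, in electronic energy at ωB97M-V/def2-TZVP//B3LYP-D3(BJ)/def2-SVP in the gas phase. The profile of the path itself carries a 33.4 kcal/mol barrier above the minimum at the reactant end of the path, in electronic energy at B3LYP-D3(BJ)/def2-SVP in the gas phase. The blind forecast of 36.0 kcal/mol for the barrier in electronic energy above the minimum at the reactant end of the path at B3LYP-D3(BJ)/def2-SVP in the gas phase proved 2.6 kcal/mol too high.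

Do O7-C8 and C5-C3 change together or one after the other? O7-C8 has made half of its change by 34% of the stretch of the path in which the bonds change, and C5-C3 has made half of its change by 67% of that stretch. O7-C8 is further along than C5-C3 at the transition state. On the sequence: the blind forecast that O7-C8 would change before C5-C3 along the path holds: along the path O7-C8 changes before C5-C3. The forecast that the path would run in one stage holds: along the path the bonds change in one stage.

Then, for C5-C3 and O7-C8, 98% of the way along the stretch of the path in which the bonds change, the electronic energy at B3LYP-D3(BJ)/def2-SVP in the gas phase lies 19.8 kcal/mol above the minimum at the reactant end of the path; C5-C3 measures 1.70 Å (bond order 0.85), O7-C8 measures 2.59 Å (0.02). From the point at 98% of that stretch the energy has 11.1 kcal/mol yet to fall to the minimum at the product end of the path. The calculation gives a reaction energy that comes to 8.7 kcal/mol between the minima at the two ends of the path, in electronic energy at B3LYP-D3(BJ)/def2-SVP in the gas phase.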